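`C=[CH:3][C:9](=O)[O:2][C:7](=O)CN`

C7-C3, C9-C3, C7-O2 and C9-O2 are the bonds to keep an eye on in `C=[CH:3][C:9](=O)[O:2][C:7](=O)CN>>C=[CH:3][C:7](=O)CN.O=[C:9]=[O:2]`. The steps of one class all share one pattern of changing bonds between the same elements; in this step a carbon-carbon bond forms, a carbon-carbon bond breaks, a carbon-oxygen bond breaks and a carbon-oxygen single bond becomes a double bond; the members are steps that start from one molecule, taken from two public data sets and computed anew. The class takes in which changing bonds share an atom and leaves out all else in a structure; in size the members go up to 10 non-hydrogen atoms. The reactant is a mixed anhydride: O2 bridges two carbonyl carbons, C9 and C7. Read along the chain, it runs from a vinyl group through C3, C9, O2 and C7 to an aminomethyl group. C3 is the inner vinyl carbon; it bears one hydrogen, has a double bond to the terminal methylene and a single bond to C9. C9 carries its own carbonyl oxygen besides C3 and O2. C7 carries its own carbonyl oxygen besides O2 and the methylene that bears the amino group. Now the changes, all in the same step. C9-C3 breaks. C7-O2 breaks. C7-C3 forms. C9-O2 rises to a double bond. One molecule gives two. At the saddle point C3, C9, O2 and C7 form a ring of four atoms. New in the products are a ketone, whose carbonyl carbon C7 now bears the vinyl group through C3, and carbon dioxide, with C9 between O2 and its carbonyl oxygen. One level throughout, B3LYP-D3(BJ)/def2-SVP, gas phase, geometries and harmonic frequencies included; in this class one molecule passes through the saddle point; each barrier is taken from the minimum at the reactant end of the path. At absolute zero the vibrations still hold energy, the zero-point energy; its change up to the saddle point corrects the electronic barrier. -2.0 kcal/mol: that is the correction of this step, whose barrier is 51.5 kcal/mol in electronic energy and 49.5 kcal/mol with zero-point energy. In the 101 steps counted for this class the median correction is -3.2 kcal/mol, four in five from -4.4 kcal/mol to -2.2 kcal/mol; this step's correction lies over that range. With only the electronic barrier of a further step in hand: take off 3.2 kcal/mol, keep 1.2 kcal/mol as margin; at least four of five counted steps lay inside. Here: 51.5 kcal/mol less 3.2 kcal/mol leaves 48.3 kcal/mol, against 49.5 kcal/mol computed: 1.2 kcal/mol apart, inside the margin; the margin is the longer of that range's two sides from the median, so a step beyond the end nearer the median can still lie inside it.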